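`C=C(c1ccc(C(F)(F)F)cc1)/[CH:3]=[CH:8]\[CH:2]=[CH:6]/[CH3:5]>>C=C(c1ccc(C(F)(F)F)cc1)[CH2:3]/[CH:8]=[CH:2]\[CH:6]=[CH2:5]`

`C=C(c1ccccc1Cl)/[CH:3]=[CH:8]\[CH:2]=[CH:6]/[CH3:5]>>C=C(c1ccccc1Cl)[CH2:3]/[CH:8]=[CH:2]\[CH:6]=[CH2:5]`

Read from left to right, both reactions drawn here are of one class: each is a [1,5]-sigmatropic hydrogen shift.

The single change between the two structures is on the aryl ring: the 4-(trifluoromethyl)phenyl member bears a trifluoromethyl group para to the point of attachment, and the 2-chlorophenyl member bears a chlorine atom ortho to it. The rest of the drawing is common to both. Each reactant is an open-chain triene of seven carbons. A terminal methylene and the aryl ring share one unlabelled carbon, which is bonded to C3; C3 carries a double bond to C8, C8 is joined to C2, C2 carries a double bond to C6, and C6 is bonded to the methyl carbon C5, which holds H5. In both reactions the H5-C5 bond breaks and the H5-C3 bond forms, in the same step. C5-C6 and C2-C8 each rise to a double bond, while C6-C2 and C8-C3 each drop to a single bond. The aryl ring stands on the unlabelled carbon, next to C3, an atom that gains a bond; the trifluoromethyl group and the chlorine atom each stand on the ring itself. Each product is an open-chain compound in which C5 is a terminal methylene, C5-C6 and C2-C8 are double bonds, and C3 is a methylene carbon linking this diene to the unlabelled carbon, which keeps its aryl ring and its own terminal methylene.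

Both kinds of energy are computed on one set of geometries, optimised at B3LYP-D3(BJ)/def2-SVP, with the harmonic frequencies from there; the level B3LYP-D3(BJ)/def2-SVP and the gas phase apply to every barrier here; a gap is called only where it is larger than 1.0 kcal/mol; either member's barrier starts from the reactant at its lowest located minimum; a free energy here means 298.15 K and an ideal gas at 1 atm for every molecule. In electronic energy, the 4-(trifluoromethyl)phenyl member has a barrier of 37.9 kcal/mol and the 2-chlorophenyl member one of 39.5 kcal/mol: the 4-(trifluoromethyl)phenyl member has the lower barrier, by 1.6 kcal/mol. The barriers in free energy are 36.2 kcal/mol for the 4-(trifluoromethyl)phenyl member and 38.1 kcal/mol for the 2-chlorophenyl member, a gap of 1.9 kcal/mol with the 4-(trifluoromethyl)phenyl member as the lower. The 4-(trifluoromethyl)phenyl member's barrier moves by -1.7 kcal/mol from electronic energy to free energy, the 2-chlorophenyl member's by -1.4 kcal/mol; taken as the 2-chlorophenyl member's barrier less the 4-(trifluoromethyl)phenyl member's, the gap is +1.6 kcal/mol in electronic energy and +1.9 kcal/mol in free energy, a move of 0.3 kcal/mol. Across 146 counted pairs of 105 reactions in this class, a barrier's move has a median size of 1.7 kcal/mol, a gap's move one of 0.3 kcal/mol, and eight of ten gaps move by no more than 0.8 kcal/mol; counted over the 58 pairs whose gap is called in electronic energy: the same order in free energy in 53, the other order in none, too close to call in 5; this pair is one of those counted. With a further pair of the class in view, the gap in electronic energy carries over to free energy as it is, within 0.8 kcal/mol in eight cases of ten; a barrier by itself moves by 1.7 kcal/mol in the median, at least twice as far as a gap (0.3 kcal/mol); how true the harmonic treatment is lies outside these numbers. The gap of this pair moves by 0.3 kcal/mol, which lies within the 0.8 kcal/mol that covers eight cases of ten; the order of the two holds, with the 4-(trifluoromethyl)phenyl member the lower in electronic energy as in free energy.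

How often such an estimate holds was counted on some computed cases of the class; for further cases it may hold less often.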